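Two bonds have to be made in `C/[CH:4]=[CH:5]\[CH:6]=[CH2:7].CCC[CH:2]=[O:3]>>CCC[C@H:2]1[CH2:7][CH:6]=[CH:5][C@H:4](C)[O:3]1`: C7-C2 and C4-O3. On the board, C2-O3 drops to a single bond, C7-C6 and C5-C4 each drop to a single bond, and C6-C5 rises to a double bond. As drawn, from left to right, this step is a hetero-Diels-Alder reaction of a diene with a heterodienophile. Let us read the product, `CCC[C@H:2]1[CH2:7][CH:6]=[CH:5][C@H:4](C)[O:3]1`, with care: it holds a six-membered ring as drawn, O3 stands between C2 and C4, the propyl group stays on C2, and the methyl group stays on C4.

We take the saddle point and the minima on both sides as optimised at B3LYP-D3(BJ)/def2-SVP. At the saddle point the reacting atoms form a ring of six atoms, and the shape is endo, with propyl as the reference group. Every other level we discuss is a single point on those structures. So we have three things to ask. How high is the barrier? What does the reaction energy come to? And how far do both numbers differ from level to level?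

The setting, unless another is named: electronic energy, B3LYP-D3(BJ)/def2-SVP, the gas phase, with a barrier measured from the separated molecules. We start where the structures come from, and the calculation gives a 24.4 kcal/mol barrier in electronic energy above the separated molecules at B3LYP-D3(BJ)/def2-SVP in the gas phase. Beside that barrier we write a reaction energy that comes to -26.7 kcal/mol in electronic energy between the separate, relaxed molecules of the two sides at B3LYP-D3(BJ)/def2-SVP in the gas phase.

Now we go through the single points, one functional after another. The first brings a 31.7 kcal/mol barrier in electronic energy above the separated molecules at B3LYP/6-31G(d)//B3LYP-D3(BJ)/def2-SVP in the gas phase, and with it comes a reaction energy that comes to -20.3 kcal/mol in electronic energy between the separate, relaxed molecules of the two sides at B3LYP/6-31G(d)//B3LYP-D3(BJ)/def2-SVP in the gas phase. From B3LYP-D3(BJ)/def2-SVP to B3LYP/6-31G(d)//B3LYP-D3(BJ)/def2-SVP the barrier, counted from the separated molecules, rises by 7.3 kcal/mol; both barriers are in electronic energy in the gas phase.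

We keep that basis set for the next entry on the board, which has a 23.4 kcal/mol barrier in electronic energy above the separated molecules at B3LYP-D3(BJ)/6-31G(d)//B3LYP-D3(BJ)/def2-SVP in the gas phase, alongside a reaction energy that comes to -26.9 kcal/mol in electronic energy between the separate, relaxed molecules of the two sides at B3LYP-D3(BJ)/6-31G(d)//B3LYP-D3(BJ)/def2-SVP in the gas phase. From B3LYP-D3(BJ)/def2-SVP to B3LYP-D3(BJ)/6-31G(d)//B3LYP-D3(BJ)/def2-SVP the barrier, counted from the separated molecules, moves by 1.0 kcal/mol: the two values count as about the same; both barriers are in electronic energy in the gas phase.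

Another functional on that basis set brings a 26.4 kcal/mol barrier in electronic energy above the separated molecules at M06-2X/6-31G(d)//B3LYP-D3(BJ)/def2-SVP in the gas phase, and we pair it with a reaction energy that comes to -33.8 kcal/mol in electronic energy between the separate, relaxed molecules of the two sides at M06-2X/6-31G(d)//B3LYP-D3(BJ)/def2-SVP in the gas phase. From B3LYP-D3(BJ)/def2-SVP to M06-2X/6-31G(d)//B3LYP-D3(BJ)/def2-SVP the barrier, counted from the separated molecules, rises by 2.0 kcal/mol; both barriers are in electronic energy in the gas phase.

The final functional appears with two basis sets, so we take them one at a time. The first entry is a 28.2 kcal/mol barrier in electronic energy above the separated molecules at ωB97X-D/def2-SVP//B3LYP-D3(BJ)/def2-SVP in the gas phase, written next to a reaction energy that comes to -32.4 kcal/mol in electronic energy between the separate, relaxed molecules of the two sides at ωB97X-D/def2-SVP//B3LYP-D3(BJ)/def2-SVP in the gas phase. From B3LYP-D3(BJ)/def2-SVP to ωB97X-D/def2-SVP//B3LYP-D3(BJ)/def2-SVP the barrier, counted from the separated molecules, rises by 3.8 kcal/mol; both barriers are in electronic energy in the gas phase.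

Then we change the basis set and write down a 31.2 kcal/mol barrier in electronic energy above the separated molecules at ωB97X-D/def2-TZVP//B3LYP-D3(BJ)/def2-SVP in the gas phase, along with a reaction energy that comes to -26.5 kcal/mol in electronic energy between the separate, relaxed molecules of the two sides at ωB97X-D/def2-TZVP//B3LYP-D3(BJ)/def2-SVP in the gas phase. From B3LYP-D3(BJ)/def2-SVP to ωB97X-D/def2-TZVP//B3LYP-D3(BJ)/def2-SVP the barrier, counted from the separated molecules, rises by 6.8 kcal/mol; both barriers are in electronic energy in the gas phase.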